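Let us begin at the reactant end of the path, before any bond has started to change, and put the step in front of you: `O=[S@:3]1[CH2:5][CH:9]=[CH:4][C@@H:2](C2CC2)[O:6]1>>O=[S:3]=[O:6].C1CC1/[CH:2]=[CH:4]/[CH:9]=[CH2:5]`. As drawn, from left to right, this step is a retro-hetero-Diels-Alder loss of sulfur dioxide from a sultine to a diene.

What do you have at the start? The reactant, `O=[S@:3]1[CH2:5][CH:9]=[CH:4][C@@H:2](C2CC2)[O:6]1`, is a six-membered ring made of S3, C5, C9, C4, C2 and O6. Walk round it with me. S3 is a sulfur with three neighbours: the ring oxygen O6, the methylene carbon C5, and an oxygen outside the ring, drawn with a double bond to sulfur. That outer oxygen carries no label, and it stays on sulfur in the product. From C5 you step to C9 and C4, the two ring carbons joined by the ring's one carbon-carbon double bond, each with one hydrogen. Then comes C2, which holds one hydrogen and a cyclopropyl group and closes the ring through O6.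

What sits at the reacting atoms? C5 bears two hydrogens and no other group. C2 is the substituted carbon: the cyclopropyl group stands directly on it, with O6 and the alkene carbon C4 as its ring neighbours. S3 and C2 are both stereocentres as drawn, and the products carry no stereocentre.

Which bonds go? Two of them: C5-S3 breaks and C2-O6 breaks. No new bond forms between atoms that were apart. The bonds that stay change their drawn character instead. C5-C9 rises to a double bond, and C4-C2 rises to a double bond. C9-C4 drops to a single bond. O6-S3 rises to a double bond.

Where does all this end? One fragment is sulfur dioxide, `O=[S:3]=[O:6]`, with S3 carrying O6 and the unlabelled oxygen. The other is the diene, `[CH2:5]=[CH:9]/[CH:4]=[CH:2]/C1CC1`, a chain running C5, C9, C4, C2, with a methylene group at C5 and the cyclopropyl group on C2. Its C2-C4 double bond is drawn trans.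

And between the two ends? At the saddle point the reacting atoms form a ring of six atoms, and the shape is endo. How far have C5-S3 and C2-O6 come by then?

At B3LYP-D3(BJ)/def2-SVP in the gas phase: electronic energies, counted from the minimum at the reactant end of the path; a bond's progress is the share made of its change in Wiberg bond order between the path's two ends. This step's barrier is 17.6 kcal/mol and its reaction energy +6.4 kcal/mol. The saddle point in numbers: C5-S3 2.17 Å (bond order 0.48) and C2-O6 1.97 Å (bond order 0.39). 53%: so far, on the mean, the two breaking bonds have come at the saddle point; over 276 steps of the class, computed alike, the median is 55%, and the middle eight tenths run from 53% to 57%: this step lies at the lower edge of that span, within a point of its end. Up to a reaction energy of +7.3 kcal/mol, their median, these steps make up the less uphill half, with saddle points at a median of 54%; the other half at 56%: in this class the bonds have come less far at the saddle points of the less uphill steps; this step is of the less uphill half. Its class beside two others computed alike, in the order of their median reaction energies; each gives that median and the median of how far the bonds have come at the saddle points: an allylboration of an aldehyde, 88 steps: -35.9 kcal/mol, 38%; a hetero-Diels-Alder reaction of a diene with a heterodienophile, 617 steps: -15.4 kcal/mol, 43%; this step's class, 276 steps: +7.3 kcal/mol, 55%. A next step of this step's class has 2 points to allow for around the class's median: eight of ten or more of its steps keep within that; less far the less uphill that next step is.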